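Take the step as drawn, `C[C@@:2]1([CH:7]=O)[CH:6]=[CH:3][CH:5]=[C:4]1c1ccncc1>>C[C:2]1=[CH:6][CH:3]=[CH:5][C@:4]1(c1ccncc1)[CH:7]=O`, and start at the atoms where something happens. On the left, C2 is a ring carbon with four carbon neighbours: a methyl group, the formyl carbon C7, and the ring atoms C4 and C6. What sits next door? C4, bonded to C2, carries a pyridine ring, joined through the carbon opposite the ring nitrogen, and it has a double bond to C5. C6, the other ring neighbour of C2, carries one hydrogen and has a double bond to C3. C3 and C5 each carry one hydrogen as well, and the single bond C5-C3 links the two double bonds. Count the ring: C2, C6, C3, C5, C4, five carbons.

Now look at the right side. C4 is the ring carbon with four carbon neighbours there: the pyridine ring, the formyl carbon C7, C2 and C5. C2 keeps its methyl group and has a double bond to C6, and C3 has a double bond to C5.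

As drawn, from left to right, this step is a [1,5]-sigmatropic shift of an acyl group around a cyclopentadiene ring.

What has to change between the two drawings? One bond forms and one breaks. The new bond is C7-C4, and C7-C2 breaks. C7 keeps its hydrogen and its oxygen, so the formyl group arrives on C4 whole. C2 and C4 are bonded to each other on both sides, so the group ends up on the adjacent ring atom. And the double bonds of the ring? C2-C6 rises to a double bond, and C5-C3 rises to a double bond. C4-C5 drops to a single bond, and C3-C6 drops to a single bond. The ring therefore holds two double bonds on both sides, linked by C5-C3 on the left and by C3-C6 on the right. Which groups stay put? The methyl group stays on C2, the pyridine ring stays on C4, and the hydrogens stay on C3, C5 and C6. On the right, then, the pyridine ring and the formyl group share one ring carbon, C4, and the methyl group sits on its neighbour C2, which carries the double bond to C6.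

At B3LYP-D3(BJ)/def2-SVP in the gas phase: electronic energies, counted from the minimum at the reactant end of the path; a bond's progress is the share made of its change in Wiberg bond order between the path's two ends. 16.8 kcal/mol up to the saddle point, +4.8 kcal/mol from end to end of the path. At the saddle point C7-C4 measures 1.90 Å (bond order 0.43) and C7-C2 measures 1.93 Å (bond order 0.40). At the saddle point the two forming and breaking bonds have come 53% of their way on the mean; its class, 97 steps computed alike, has a median of 50%, with eight of ten from 48% to 52%: this step lies at the upper edge of that span, within a point of its end. Of these steps the half with a reaction energy of -1.7 kcal/mol or under has its saddle points at a median of 49%, the other half at 50%: within a point of each other: in this class the two halves do not part; this step is of the half with the higher reaction energies. Its class beside two others computed alike, in the order of their median reaction energies; each gives that median and the median of how far the bonds have come at the saddle points: a 1,3-dipolar cycloaddition of a nitrile sulfide to an alkyne, 357 steps: -75.0 kcal/mol, 18%; a Wolff rearrangement, 96 steps: -23.2 kcal/mol, 40%; this step's class, 97 steps: -1.7 kcal/mol, 50%. In this step's class the bonds have come within 2 points of the class's median in eight of ten or more of the steps: so much to allow for on a next step of the class. At the more reliable ωB97M-V/def2-TZVP the median reaction energy for the 1,3-dipolar cycloaddition of a nitrile sulfide to an alkyne would be about -83 kcal/mol in place of -75.0 kcal/mol. At ωB97M-V/def2-TZVP the median reaction energy for the Wolff rearrangement would be about -33 kcal/mol in place of -23.2 kcal/mol.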